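Which groups sit on the reacting atoms? In the reaction as drawn, `C/[N:7]=[N+:5](\C)[N-:9]C(=O)C(F)(F)F.C[Se][CH:8]=[CH2:1]>>C[Se][C@@H:8]1[N:7](C)[N:5](C)[N:9](C(=O)C(F)(F)F)[CH2:1]1`, the left-hand molecule is a chain of three nitrogens. N7 carries a methyl group and is double-bonded to N5; N5 carries a second methyl group and a formal positive charge; N9 carries a formal negative charge and a trifluoroacetyl group. The partner is an alkene with its double bond between C8 and C1. C8 carries a methylseleno group and one hydrogen, and C1 is a methylene end.

The step drawn here, read from left to right, is a 1,3-dipolar cycloaddition of an azimine to an alkene.

Which end of the chain meets which end of the alkene? N7, the methyl-bearing end, meets C8, the carbon with selenium on it, and N7-C8 forms. N9, the acylated end, meets the methylene end, and N9-C1 forms.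

What becomes of the double bonds? N7-N5 drops to a single bond. C8-C1 drops to a single bond.

What shape does the saddle point take? The reacting atoms form a ring of five atoms there, and the arrangement is exo, with the methylseleno group as the reference group.

What is new in the product? It has a saturated five-membered ring, closed by the two new bonds, and its nitrogens carry no formal charge. C8 is now a stereocentre, drawn with one configuration, and bears selenium, hydrogen, N7 and C1.

Measured from the separated molecules, the two barriers share one level, B3LYP-D3(BJ)/def2-SVP, which also gave geometries and harmonic frequencies; each gas counts as ideal, 1 atm, 298.15 K; in this class two molecules meet at the saddle point. A Gibbs free energy of activation adds to the electronic barrier the changes in zero-point energy, thermal enthalpy and, times minus the temperature, entropy. This step has an electronic barrier of 3.0 kcal/mol; in free energy it stands at 18.4 kcal/mol: a correction of +15.4 kcal/mol. Two molecules become one unit at the saddle point, so free motion turns into vibration: the entropy term alone comes to +14.7 kcal/mol. 198 steps counted for the class: a median correction of +15.4 kcal/mol, four in five between +14.1 kcal/mol and +16.4 kcal/mol; this step's correction lies inside that range. A margin of 1.3 kcal/mol around the electronic barrier plus 15.4 kcal/mol took in at least four in five of these steps: keep it for a further step. Checked on this step itself: 18.4 kcal/mol from the rule, 18.4 kcal/mol from the calculation, a distance of 0.0 kcal/mol, inside the margin. B3LYP-D3(BJ)/def2-SVP puts this step's electronic barrier too low: on the same geometries ωB97M-V/def2-TZVP gives 11.4 kcal/mol.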